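`C[SiH:2](C)[C:6](c1ccncc1)=[O:7]`

Two groups sit on the carbonyl carbon C6 of `C[SiH:2](C)[C:6](=[O:7])c1ccncc1`: the 4-pyridyl ring and Si2, which carries two methyl groups and a hydrogen. The partner `COc1ccc([C:6](=[O:7])[SiH:2](C)C)cc1` differs in one group alone, with a 4-methoxyphenyl ring on C6. The 4-pyridyl member reacts as drawn in `C[SiH:2](C)[C:6](c1ccncc1)=[O:7]>>C[SiH:2](C)[O:7][C:6]c1ccncc1`, and the 4-methoxyphenyl member undergoes the same shift of Si2. Si2-O7 forms and Si2-C6 breaks, while C6-O7 drops to a single bond. The varied group stands directly on an atom that loses a bond.

From these structures the forecaster pictured a bridged transition state with an electron-deficient, carbene-like C6. The forecaster reasoned that the methoxy group would feed the empty orbital emerging on C6. It thought that the pyridyl nitrogen would pull density away from that carbon. The methoxyphenyl ring should also stabilise the reactant ketone by conjugation, and that would cancel part of the effect. The forecaster judged that the demand on the ring would be greater at a carbene-like carbon than at a carbonyl carbon. The forecaster concluded that the 4-methoxyphenyl member would have the lower barrier; it reasoned that the cancellation would limit the gap.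

What follows is electronic energy at ωB97M-V/def2-TZVP on geometries from B3LYP-D3(BJ)/def2-SVP in the gas phase wherever nothing else is named, with each barrier counted from the reactant at its lowest located minimum. The blind forecast that the 4-methoxyphenyl member would have the lower barrier holds: the barrier in electronic energy above the reactant at its lowest located minimum at ωB97M-V/def2-TZVP//B3LYP-D3(BJ)/def2-SVP in the gas phase for the 4-methoxyphenyl member, 27.8 kcal/mol, is lower than that for the 4-pyridyl member, 30.4 kcal/mol. On the size of the gap, the blind forecast of 1.5 kcal/mol for the gap by which the 4-methoxyphenyl member would lie below the other, both barriers taken in electronic energy above the reactant at its lowest located minimum at ωB97M-V/def2-TZVP//B3LYP-D3(BJ)/def2-SVP in the gas phase, came out 1.1 kcal/mol too small, which counts as a hit. Set side by side, the barrier in electronic energy above the reactant at its lowest located minimum at ωB97M-V/def2-TZVP//B3LYP-D3(BJ)/def2-SVP in the gas phase of the 4-methoxyphenyl member lies 2.6 kcal/mol below that of the 4-pyridyl member.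

The transition states come next. By bond order is meant the Wiberg bond order in the IAO basis, by charge the IAO charge, at B3LYP-D3(BJ)/def2-SVP. The transition state is central in both members. The varied group stands on C6. The bonds to ask about are Si2-C6, at that atom, and then Si2-O7. The two members are about the same in the Si2-O7 distance, the Si2-C6 distance, the charge on Si2 and the charge on C6, all at the transition state. Si2-O7 is further along than Si2-C6 at the transition state of the 4-methoxyphenyl member. At the oxygen, the charge on O7 at the transition state of the 4-methoxyphenyl member, -0.49 e, is more negative than that at the transition state of the 4-pyridyl member, -0.46 e.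

The step ends at `C[SiH:2](C)[O:7][C:6]c1ccncc1` and `COc1ccc([C:6][O:7][SiH:2](C)C)cc1`, where Si2 is bound to O7. For these end points, the reaction energy in electronic energy between the reactant and the product, each at its lowest located minimum at ωB97M-V/def2-TZVP//B3LYP-D3(BJ)/def2-SVP in the gas phase for the 4-pyridyl member, 24.7 kcal/mol, is higher than that for the 4-methoxyphenyl member, 23.1 kcal/mol. The geometries come from a second level, and there the barrier in electronic energy above the reactant at its lowest located minimum at B3LYP-D3(BJ)/def2-SVP in the gas phase for the 4-methoxyphenyl member, 35.0 kcal/mol, is lower than that for the 4-pyridyl member, 37.3 kcal/mol.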